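Six atoms make up the ring in which the bonds change, and the reaction as drawn is `N#Cc1cccc(C[N+:9]([B-:8](F)(F)[CH2:5][CH:1]=[CH2:3])=[CH2:7])c1>>N#Cc1cccc(C[N:9]([B:8](F)F)[CH2:7][CH2:3][CH:1]=[CH2:5])c1`. Going round that ring, C7 is bonded to N9, N9 to B8, B8 to C5, C5 to C1 and C1 to C3, and the gap between C3 and C7 closes it. In this step C3-C7 forms and C5-B8 breaks. C1-C5 rises to a double bond, C3-C1 drops to a single bond, and N9-C7 drops to a single bond. The reactant carries formal charges on N9 and B8, and the product carries none. The step drawn here, read from left to right, is a transfer of the allyl group from boron to the imine carbon within the adduct of an allylborane with an imine, over a ring of six, giving an aminoborane. At the transition state of the calculation, the ring of six is a boat.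

How high is that saddle point? What number does it take in each kind of energy, and from which minimum is it counted? Unless the sentence names something else, read every energy as electronic energy at ωB97M-V/def2-TZVP on geometries from B3LYP-D3(BJ)/def2-SVP in the gas phase and every barrier as measured from the reactant at its lowest located minimum. On that convention the step has a barrier of 15.5 kcal/mol at ωB97M-V/def2-TZVP//B3LYP-D3(BJ)/def2-SVP in the gas phase, in electronic energy, above the reactant at its lowest located minimum. Then comes a barrier of 15.9 kcal/mol at ωB97M-V/def2-TZVP//B3LYP-D3(BJ)/def2-SVP in the gas phase, in electronic energy with zero-point energy, above the reactant at its lowest located minimum. The next entry in the sequence is a barrier of 15.1 kcal/mol at ωB97M-V/def2-TZVP//B3LYP-D3(BJ)/def2-SVP in the gas phase, in enthalpy, above the reactant at its lowest located minimum. With the harmonic treatment, the calculation arrives at a barrier of 18.0 kcal/mol at ωB97M-V/def2-TZVP//B3LYP-D3(BJ)/def2-SVP in the gas phase, in free energy (harmonic, 1 atm), above the reactant at its lowest located minimum. Moving to the other standard state gives a barrier of 18.0 kcal/mol at ωB97M-V/def2-TZVP//B3LYP-D3(BJ)/def2-SVP in the gas phase, in free energy (harmonic, 1 M), above the reactant at its lowest located minimum.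

The treatment of low modes after Grimme gives each vibration an entropy between that of a harmonic oscillator and that of a free rotor, closer to the rotor the softer the vibration, and it leaves zero-point energy and enthalpy harmonic. Under this treatment the step has a barrier of 17.3 kcal/mol at ωB97M-V/def2-TZVP//B3LYP-D3(BJ)/def2-SVP in the gas phase, in free energy (low modes after Grimme, 1 atm), above the reactant at its lowest located minimum. Its counterpart at the other standard state is a barrier of 17.3 kcal/mol at ωB97M-V/def2-TZVP//B3LYP-D3(BJ)/def2-SVP in the gas phase, in free energy (low modes after Grimme, 1 M), above the reactant at its lowest located minimum.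

From where is the barrier counted? Each value up to this point starts from the reactant at its lowest located minimum. The minimum at the reactant end of the path is a starting point of its own, and from there the step has a barrier of 14.8 kcal/mol at ωB97M-V/def2-TZVP//B3LYP-D3(BJ)/def2-SVP in the gas phase, in electronic energy, above the minimum at the reactant end of the path.

Where does the step lead? The step shows a reaction energy of -25.9 kcal/mol at B3LYP-D3(BJ)/def2-SVP in the gas phase, in electronic energy, between the minima at the two ends of the path. The path ends with a reaction energy of -26.3 kcal/mol at ωB97M-V/def2-TZVP//B3LYP-D3(BJ)/def2-SVP in the gas phase, in electronic energy, between the minima at the two ends of the path.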